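Which of the two new ring bonds runs ahead on the way from the open partners to the ring, and how high is the barrier to getting there? The step in question, as drawn, is `O=[C:4]=[C:5](F)F.CC(=O)[C:3]#[CH:8]>>CC(=O)[C:3]1=[CH:8][C:4](=O)[C:5]1(F)F`. As drawn, from left to right, this step is a [2+2] cycloaddition of a ketene with an alkyne to a cyclobutenone. Partner A is `O=[C:4]=[C:5](F)F`, which bears C4 and C5, and partner B is `[CH:8]#[C:3]C(C)=O`, which bears C3 and C8.

Start with the drawn structures. C4 bears the oxygen, C5 bears both fluorines, C3 bears the acetyl group and C8 bears a hydrogen. Two bonds form: C5-C3 and C4-C8. The product is a four-membered ring. In the same step C5-C4 drops to a single bond, and C8-C3, triple as drawn in partner B, stands double in the product. Each new bond therefore joins one atom of partner A to one atom of partner B, and the acetyl group ends up on the ring carbon that is joined to the two fluorines' carbon.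

Do the two new bonds keep pace, or does one of them run ahead? Where between reactant and product does the saddle point lie? Does one direction of electron flow stand out in the frontier orbitals?

Begin with the geometry. The optimised saddle point has 2.79 Å for C5-C3 and 2.03 Å for C4-C8 at the transition state. For comparison, the ring in the product has a C5-C3 distance of 1.52 Å at the product end of the path and a C4-C8 distance of 1.50 Å.

Distances alone leave the electronic side open. By bond order is meant the Wiberg bond order in the IAO basis, by charge the IAO charge, at B3LYP-D3(BJ)/def2-SVP. The bond order of C5-C3 at the transition state, 0.08, is smaller than that of C4-C8, 0.31. The old bonds at that point show C5-C4 with a bond order of 1.44 at the transition state and C8-C3 with a bond order of 2.51. Measured as progress, C5-C3 has covered 8% of the way to its product bond order, and C4-C8 has covered 31% of the way to its product bond order. As for the sequence, along the path C5-C3 lags behind C4-C8, and the path runs in two stages through a single transition state, with no minimum between them.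

Where, then, does the saddle point stand on the path? On average the two forming bonds stand at 19% of their change in bond order at the transition state, and the saddle point is early.

Now the orbitals, for the direction of electron flow. The gap from the HOMO of partner A to the LUMO of partner B at B3LYP-D3(BJ)/def2-SVP, 4.8 eV, and the gap from the HOMO of partner B to the LUMO of partner A at B3LYP-D3(BJ)/def2-SVP, 4.7 eV, are about the same.

How high is the climb? What follows is electronic energy at ωB97M-V/def2-TZVP on geometries from B3LYP-D3(BJ)/def2-SVP in the gas phase, with each barrier counted from the complex of the two partners, wherever nothing else is named. For this step the calculation gives a barrier of 14.0 kcal/mol above the complex of the two partners, in electronic energy at ωB97M-V/def2-TZVP//B3LYP-D3(BJ)/def2-SVP in the gas phase.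

What does bending each partner into its saddle-point shape cost? The electronic distortion energy of partner B at B3LYP-D3(BJ)/def2-SVP in the gas phase, 2.3 kcal/mol, is smaller than that of partner A, 13.1 kcal/mol.

Where does the step end? The computed profile closes with a reaction energy that comes to -68.8 kcal/mol between the minima at the two ends of the path, in electronic energy at ωB97M-V/def2-TZVP//B3LYP-D3(BJ)/def2-SVP in the gas phase.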